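Read the groups at the reacting atoms straight off the drawing: `Brc1ccc([C:9](=[O:4])[N-:5][N+:3]#[C:1]c2ccccc2)cc1>>Brc1ccc(-[c:9]2[o:4][c:1](-c3ccccc3)[n:3][n:5]2)cc1`. The step drawn here, read from left to right, is a ring closure of an N-acyl nitrile imine to a 1,3,4-oxadiazole. What sits on C1? An unsubstituted phenyl ring, and you will find this carbon at one end of an open chain. What sits on C9? A phenyl ring with a bromine atom para to the point of attachment. Now walk along that chain from the other end, and you meet O4, the oxygen of the carbonyl group at C9, then C9, N5, N3 and C1: five atoms in a row, with O4 and C1 at its two ends. Where are the formal charges on the left? N5 carries the minus and N3 carries the plus, and the molecule as a whole is neutral. What stands on the right? A neutral molecule with a five-membered ring built from those same five atoms, and both formal charges are gone. Which bond is new? C1-O4 forms, and this bond joins the two ends of the chain. Does any bond break as drawn? None does. What happens to the bonds of the chain? C9-O4 drops to a single bond, N5-C9 rises to a double bond, and C1-N3, a triple bond on the left, drops to a double bond. Both reaction energies are taken between the reactant and the product, each at its lowest located minimum, the reactant side's energy being taken off the product side's; throughout this class one molecule becomes another; energies, geometries and harmonic frequencies alike come from B3LYP-D3(BJ)/def2-SVP, gas phase. This step's reaction energy is -31.5 kcal/mol in electronic energy and -30.0 kcal/mol with zero-point energy: a correction of +1.5 kcal/mol. Zero-point energy is what vibrations hold even at absolute zero; the number of molecules stays the same, so no free motion is traded for vibration: the correction comes from vibrations that have grown stiffer or softer. Taking every class together, over 14,077 computed steps in which one molecule becomes another, none larger than 26 non-hydrogen atoms, the corrections have their median at 0.0 kcal/mol; -0.9 kcal/mol to +1.8 kcal/mol holds four in five; without a class to go by, the estimate is the electronic reaction energy itself, give or take 1.8 kcal/mol. Among 134 counted steps of this class the median correction is +1.6 kcal/mol; +1.5 kcal/mol to +1.9 kcal/mol holds four in five; this step's own correction lies at the lower end of that range. On a further step of the class the estimate of the reaction energy with zero-point energy is its electronic reaction energy plus 1.6 kcal/mol, give or take 0.3 kcal/mol (how far that range reaches from its median); the two margins come from how far the corrections scatter; the error of the level itself is in neither. On this step the coarser rule adds nothing: -31.5 kcal/mol against -30.0 kcal/mol computed, 1.5 kcal/mol apart, inside the coarser rule's margin of 1.8 kcal/mol. Worked with the class's median, -31.5 kcal/mol plus 1.6 kcal/mol comes to -29.9 kcal/mol, 0.1 kcal/mol from the computed -30.0 kcal/mol, inside the class's margin of 0.3 kcal/mol; the nearer estimate is the class's. On the same geometries the more reliable ωB97M-V/def2-TZVP gives this step an electronic reaction energy of -39.9 kcal/mol.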